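`Cl[C@H:3]1[CH2:8][C@H:2]2[CH:10]=[CH:5][C@@H:6]1[CH:11]=[CH:1]2>>Cl[CH:3]=[CH2:8].[cH:2]1[cH:10][cH:5][cH:6][cH:11][cH:1]1`

`N#CC[C@@H:3]1[CH2:8][C@H:2]2[CH:10]=[CH:5][C@@H:6]1[CH:11]=[CH:1]2>>N#CC[CH:3]=[CH2:8].[cH:2]1[cH:10][cH:5][cH:6][cH:11][cH:1]1`

The two reactions drawn here belong to one class: read from left to right, each is a retro-Diels-Alder loss of an alkene from a bicyclooctadiene to an arene.

The chloro member and the cyanomethyl member share one skeleton, a bicyclooctadiene. Its two bridgehead carbons are C2 and C6, and three bridges span them: C10 and C5 joined by a double bond, C1 and C11 joined by a double bond, and a saturated bridge of C8 and C3, with C8 bonded to C2 and C3 bonded to C6. The bond changes are the same in both reactions. C2-C8 breaks and C6-C3 breaks, and the saturated bridge leaves as an alkene. C3-C8 rises to a double bond. No bond forms between atoms that were apart. C2, C10, C5, C6, C11 and C1 stay in their ring, which ends up as benzene, the product common to both. The one change between the reactions is the group on C3, an atom that loses a bond in the reaction. In the chloro member that group is a chlorine atom, bonded straight to C3. In the cyanomethyl member it is a methylene carrying a cyano group, bonded to C3 through that methylene. C8 is an unsubstituted methylene in both. The alkene that leaves is chloroethene from the chloro member and allyl cyanide from the cyanomethyl member.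

At 1.0 kcal/mol or less a gap counts as too close to call; electronic energy and the level B3LYP-D3(BJ)/def2-SVP apply to every barrier here; both members' barriers are counted from the reactant at its lowest located minimum; one set of geometries, from the gas phase, serves both media.

In the gas phase the calculation gives 30.7 kcal/mol for the chloro member and 28.6 kcal/mol for the cyanomethyl member; the gap is 2.1 kcal/mol, and the lower barrier is the cyanomethyl member's.

For the chloro member the barrier in a conductor-like polarizable continuum model of acetonitrile is 30.7 kcal/mol, for the cyanomethyl member it is 28.5 kcal/mol; between the two lies a gap of 2.2 kcal/mol, the cyanomethyl member being the lower.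

The barriers move by 0.0 kcal/mol for the chloro member and by -0.1 kcal/mol for the cyanomethyl member between the gas phase and the conductor-like model of acetonitrile; taken as the cyanomethyl member's barrier less the chloro member's, the gap is -2.1 kcal/mol in the gas phase and -2.2 kcal/mol in the conductor-like model of acetonitrile, a move of 0.1 kcal/mol.

Taking the counted pairs of the class together, 130 pairs of 110 reactions, barriers move by 0.6 kcal/mol in the median, gaps by 0.3 kcal/mol, each taken without its sign; in eight of ten pairs the gap moves by 0.8 kcal/mol at most; of the 61 pairs with a called gap in the gas phase the order is the same in the conductor-like model of acetonitrile for 59, the other way round for none and too close to call for 2; this pair is one of those counted.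

If a further pair of this class is in question, the estimate of the gap in the conductor-like model of acetonitrile is the gap in the gas phase, to within 0.8 kcal/mol in eight cases of ten; the barriers themselves move at least twice as far: 0.6 kcal/mol in the median against 0.3 kcal/mol; what is counted is what the change of medium does to a pair's gap, not the error of the continuum model.

This pair's own move of the gap, 0.1 kcal/mol, lies within the 0.8 kcal/mol that covers eight cases of ten; and the order stands: the lower barrier is the cyanomethyl member's in the gas phase and in the conductor-like model of acetonitrile.

How often such an estimate holds was counted on some computed cases of the class; for further cases it may hold less often.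

With the geometries unchanged, a better level, ωB97M-V/def2-TZVP, gives gas-phase barriers of 37.6 kcal/mol for the chloro member and 35.6 kcal/mol for the cyanomethyl member.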